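As drawn in `Clc1ccc([C:2]#[N+:3][S-:1])cc1.N#CC[CH:9]=[CH2:6]>>N#CC[C@H:9]1[S:1][N:3]=[C:2](c2ccc(Cl)cc2)[CH2:6]1`, C2 carries a chlorophenyl group and is triply bonded to N3, and N3 holds the terminal sulfur S1. On the other partner, C9 bears a cyanomethyl group and C6 is the methylene end of the double bond. The new bonds C2-C6 and S1-C9 close a five-membered ring of S1, N3, C2, C6 and C9.

As drawn, from left to right, this step is a 1,3-dipolar cycloaddition of a nitrile sulfide to an alkene.

The forecaster reasoned that the chlorophenyl group would somewhat temper the reactivity of the nitrile sulfide. The forecaster argued that the cyanomethyl group should exert only a mild inductive pull. The forecaster judged the alkene essentially unactivated and expected a barrier on those terms. The forecaster reasoned that a high-energy dipole should give way to a closed ring, and it expected that conversion to release energy.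

The level is ωB97M-V/def2-TZVP//B3LYP-D3(BJ)/def2-SVP in the gas phase and the energies are given in electronic energy, unless something else is named; a barrier is counted from the separated molecules. The calculation gives a barrier in electronic energy above the separated molecules at ωB97M-V/def2-TZVP//B3LYP-D3(BJ)/def2-SVP in the gas phase that comes to 7.6 kcal/mol. The blind forecast of 14.0 kcal/mol for the barrier in electronic energy above the separated molecules at ωB97M-V/def2-TZVP//B3LYP-D3(BJ)/def2-SVP in the gas phase was 6.4 kcal/mol too high.

The series of energy kinds starts from that bare figure. Its next member is a barrier in electronic energy with zero-point energy above the separated molecules at ωB97M-V/def2-TZVP//B3LYP-D3(BJ)/def2-SVP in the gas phase that comes to 8.5 kcal/mol. Then comes a barrier in enthalpy above the separated molecules at ωB97M-V/def2-TZVP//B3LYP-D3(BJ)/def2-SVP in the gas phase that comes to 8.1 kcal/mol. The free energy of activation is the Gibbs energy of the saddle point minus that of the separated molecules, each taken at a stated standard state. The series continues with a barrier in free energy (harmonic, 1 atm) above the separated molecules at ωB97M-V/def2-TZVP//B3LYP-D3(BJ)/def2-SVP in the gas phase that comes to 20.3 kcal/mol. The treatment of the low modes leads to a barrier in free energy (low modes after Grimme, 1 atm) above the separated molecules at ωB97M-V/def2-TZVP//B3LYP-D3(BJ)/def2-SVP in the gas phase that comes to 21.6 kcal/mol. A change of standard state brings a barrier in free energy (harmonic, 1 M) above the separated molecules at ωB97M-V/def2-TZVP//B3LYP-D3(BJ)/def2-SVP in the gas phase that comes to 18.5 kcal/mol. Its companion with the low-mode treatment is a barrier in free energy (low modes after Grimme, 1 M) above the separated molecules at ωB97M-V/def2-TZVP//B3LYP-D3(BJ)/def2-SVP in the gas phase that comes to 19.7 kcal/mol.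

The geometries can also stay fixed while the functional changes. With the saddle point and the minima on both sides kept as optimised at B3LYP-D3(BJ)/def2-SVP, the barrier in electronic energy above the separated molecules in the gas phase comes to 3.3 kcal/mol at B3LYP-D3(BJ)/def2-SVP, 7.9 kcal/mol at M06-2X/6-311+G(d,p), 7.4 kcal/mol at M06-2X/6-31G(d), 8.8 kcal/mol at ωB97X-D/6-311+G(d,p) and 7.6 kcal/mol at ωB97M-V/def2-TZVP. Against the geometry's own level, going from B3LYP-D3(BJ)/def2-SVP to M06-2X/6-31G(d)//B3LYP-D3(BJ)/def2-SVP, in electronic energy in the gas phase, raises the barrier, counted from the separated molecules, by 4.1 kcal/mol. In the same comparison, going from B3LYP-D3(BJ)/def2-SVP to M06-2X/6-311+G(d,p)//B3LYP-D3(BJ)/def2-SVP, in electronic energy in the gas phase, raises the barrier, counted from the separated molecules, by 4.6 kcal/mol. The third functional completes the set: going from B3LYP-D3(BJ)/def2-SVP to ωB97X-D/6-311+G(d,p)//B3LYP-D3(BJ)/def2-SVP, in electronic energy in the gas phase, raises the barrier, counted from the separated molecules, by 5.5 kcal/mol.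

Continuum solvent comes last. Going from the gas phase to a conductor-like polarizable continuum model of toluene at B3LYP-D3(BJ)/def2-SVP, in electronic energy, raises the barrier, counted from the separated molecules, by 1.3 kcal/mol, and going from the gas phase to the SMD (solvation model based on density) continuum model of toluene at B3LYP-D3(BJ)/def2-SVP, in electronic energy, raises the barrier, counted from the separated molecules, by 2.3 kcal/mol. For the second solvent, going from the gas phase to a conductor-like polarizable continuum model of acetonitrile at B3LYP-D3(BJ)/def2-SVP, in electronic energy, raises the barrier, counted from the separated molecules, by 2.5 kcal/mol, and going from the gas phase to the SMD (solvation model based on density) continuum model of acetonitrile at B3LYP-D3(BJ)/def2-SVP, in electronic energy, raises the barrier, counted from the separated molecules, by 2.8 kcal/mol.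

The step leads to the five-membered ring of `N#CC[C@@H]1CC(c2ccc(Cl)cc2)=NS1`. The step shows a reaction energy in electronic energy between the minima at the two ends of the path at B3LYP-D3(BJ)/def2-SVP in the gas phase that comes to -34.2 kcal/mol. The same path has a reaction energy in electronic energy between the minima at the two ends of the path at ωB97M-V/def2-TZVP//B3LYP-D3(BJ)/def2-SVP in the gas phase that comes to -43.7 kcal/mol. The step also has a reaction energy in electronic energy between the separate, relaxed molecules of the two sides at ωB97M-V/def2-TZVP//B3LYP-D3(BJ)/def2-SVP in the gas phase that comes to -53.9 kcal/mol. The blind forecast of -40.0 kcal/mol for the reaction energy in electronic energy between the separate, relaxed molecules of the two sides at ωB97M-V/def2-TZVP//B3LYP-D3(BJ)/def2-SVP in the gas phase was 13.9 kcal/mol too high.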